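How high is the barrier of this step, and how long are the two changing bonds at its transition state?

The forecaster could see the structures and the bonds that change. It could see no number of the calculation. Here is the reaction as drawn, with labels on the reacting atoms: `C[C@@H]1[C@@H](n2ccnc2)C(=O)c2[c:2]([cH:6][c:1]([O:7][C:4]([CH:5]=[CH2:10])(C)C)c(Br)c2)O1>>[C:1]1([C@H:6]([CH2:10][CH:5]=[C:4](C)C)[C:2]2O[C@@H]([C@@H](n3ccnc3)C(C=2C=C1Br)=O)C)=[O:7]`. In kind, the step is a Claisen shift of an allyl aryl ether.

Read the structures for a moment. In the reactant, O7 links C1 of the benzene ring to C4. C4 carries two methyl groups and a vinyl group made of C5 and C10. C6 is the ring carbon between C1 and C2, and it bears a hydrogen. In the product, C10-C6 forms and C4-O7 breaks. O7-C1 becomes a double bond, C5-C4 turns into a double bond, and C10-C5 turns into a single bond.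

From these structures alone the forecaster reasoned toward a barrier. It reasoned that the step would cost the ring its benzene character, and that this would make it less favourable than an aliphatic version. Then the forecaster judged that several features should take energy off the barrier. C4 was thought to be a tertiary allylic centre. The forecaster expected partial positive charge at that carbon to be stable, and it reasoned that this would weaken the bond to O7. C6 was thought to be nucleophilic between its two oxygen-bearing neighbours. The ketone para to the departing oxygen should help with the phenoxide-like charge on O7. A push-pull vinylogous ester in the product should make up for part of the lost ring character. For the transition state, the forecaster pictured a form with the carbon-oxygen bond stretched before the new carbon-carbon bond tightened. The forecaster inferred that the forming bond would remain long, since C10 would be approaching a carbon of the benzene ring. It expected the forming bond to be a little the longer of the two. The forecaster concluded with one figure for the barrier and one length for each of the two bonds.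

Now the calculation. The origin of both energies and geometries is OrbMol v2 (a neural network potential). The zero is the path's first minimum, with gas-phase electronic energy.

For the overall change the computation returns a reaction energy of 3.3 kcal/mol, from one end of the path to the other. The step itself comes out with a 29.7 kcal/mol barrier, and the blind forecast of 29.0 kcal/mol for the barrier was 0.7 kcal/mol too low. The path was followed from one initial conformer.

Next, the bonds. GFN2-xTB gave the bond orders, of Wiberg's kind. The two bonds marked as forming and breaking appear with C10-C6 with a bond order of 0.29 in the transition structure and C4-O7 with a bond order of 0.24. The ring bonds around C6 come with C1-C6 with a bond order of 1.19 and C6-C2 with a bond order of 1.26. The oxygen and the chain carry O7-C1 with a bond order of 1.49, C5-C4 with a bond order of 1.37 and C10-C5 with a bond order of 1.53.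

Turn to the distances, with the carbon-oxygen bond taken up here: the optimised structures show C4-O7 of length 1.46 Å at the reactant end of the path and a C4-O7 distance of 2.16 Å at the saddle. The forecast of 2.40 Å for C4-O7 came out 0.24 Å too long. The carbon-carbon bond shows a C10-C6 distance of 1.57 Å at the product end and a C10-C6 distance of 2.23 Å at the transition state. The forecast of 2.50 Å for C10-C6 was 0.27 Å too long. The potential was fitted to ωB97M-V with def2-TZVPD. To match DFT on similar steps, the energy of the saddle point was lowered by three tenths of a kcal/mol.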